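What is the barrier of the step `CC/[C:8]([CH-:1][N+:4]#[C:3]C)=[N:7]\C>>CC[c:8]1[cH:1][n:4][c:3](C)[n:7]1C`, and what value does it take in each kind of energy?

One bond has to be made, C3-N7, and none has to be broken. The reactant is an open chain: C3 carries a methyl group and is triple-bonded to N4, N4 is bonded to C1, C1 carries one hydrogen and is bonded to C8, C8 carries an ethyl group and is double-bonded to N7, and N7 carries a methyl group. N4 has a formal positive charge and C1 a formal negative charge. The product carries no formal charge, and its ring has five members. Along the path, C1-C8 gains double-bond character, while C8-N7, drawn double, and C3-N4, drawn triple, become bonds of the ring. As drawn, from left to right, this step is a ring closure of a C-imidoyl nitrile ylide to an imidazole.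

How high does the saddle point stand above the reactant, and what happens to that height as the energy takes on further terms, one kind at a time? Unless something else is named, an energy here is an electronic energy at ωB97M-V/def2-TZVP on geometries from B3LYP-D3(BJ)/def2-SVP in the gas phase, and a barrier is counted from the minimum at the reactant end of the path.

The bare electronic energy is the place to start. In the calculation, the step has a barrier of 1.0 kcal/mol in electronic energy above the minimum at the reactant end of the path at ωB97M-V/def2-TZVP//B3LYP-D3(BJ)/def2-SVP in the gas phase.

What does zero-point energy do to this height? Next comes a barrier of 0.9 kcal/mol in electronic energy with zero-point energy above the minimum at the reactant end of the path at ωB97M-V/def2-TZVP//B3LYP-D3(BJ)/def2-SVP in the gas phase. Going from electronic energy to electronic energy with zero-point energy at B3LYP-D3(BJ)/def2-SVP in the gas phase moves the barrier, counted from the minimum at the reactant end of the path, by 0.1 kcal/mol, which counts as about the same.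

And what of the thermal terms of enthalpy? The computed path has a barrier of 0.3 kcal/mol in enthalpy above the minimum at the reactant end of the path at ωB97M-V/def2-TZVP//B3LYP-D3(BJ)/def2-SVP in the gas phase. Going from electronic energy to enthalpy at B3LYP-D3(BJ)/def2-SVP in the gas phase moves the barrier, counted from the minimum at the reactant end of the path, by 0.7 kcal/mol, which counts as about the same.

Free energy is the next kind to place. With every mode treated as harmonic, the step has a barrier of 1.8 kcal/mol in free energy (harmonic, 1 atm) above the minimum at the reactant end of the path at ωB97M-V/def2-TZVP//B3LYP-D3(BJ)/def2-SVP in the gas phase.

How far does the treatment of the low modes move this value? With those modes handled separately, the calculation arrives at a barrier of 1.5 kcal/mol in free energy (low modes after Grimme, 1 atm) above the minimum at the reactant end of the path at ωB97M-V/def2-TZVP//B3LYP-D3(BJ)/def2-SVP in the gas phase.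

One choice remains, the reference state. For a dissolved species, the standard state is the reference concentration at which its free energy is quoted. On the molar reference, the harmonic treatment has a barrier of 1.8 kcal/mol in free energy (harmonic, 1 M) above the minimum at the reactant end of the path at ωB97M-V/def2-TZVP//B3LYP-D3(BJ)/def2-SVP in the gas phase. The low-mode treatment on that reference has a barrier of 1.5 kcal/mol in free energy (low modes after Grimme, 1 M) above the minimum at the reactant end of the path at ωB97M-V/def2-TZVP//B3LYP-D3(BJ)/def2-SVP in the gas phase.

Where does the step lead? The step has a reaction energy of -68.5 kcal/mol in electronic energy between the minima at the two ends of the path at ωB97M-V/def2-TZVP//B3LYP-D3(BJ)/def2-SVP in the gas phase. The same step shows a reaction energy of -62.2 kcal/mol in electronic energy between the minima at the two ends of the path at B3LYP-D3(BJ)/def2-SVP in the gas phase.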